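`C/[CH:6]=[C:3](C)\[C:2](N)=[C:7](/N)O`

Start with the groups on the drawing: C7 carries an amino group and a hydroxyl group, its neighbour C2 carries an amino group, C3 carries a methyl group, and C6 carries a methyl group and one hydrogen. Here is the step as drawn: `C/[CH:6]=[C:3](C)\[C:2](N)=[C:7](/N)O>>C[CH:6]1[C:7](N)(O)[C:2](N)=[C:3]1C`. In this step, as in every member of its class, a carbon-carbon bond forms, a carbon-carbon single bond becomes a double bond and two carbon-carbon double bonds become single bonds; the members are steps that start from one molecule, all from a public data set and recomputed here. In the steps of one class the same bonds change and the same ones share an atom; the members have at most 10 non-hydrogen atoms.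

What is the reactant, then? It is an open-chain diene, and its four reacting carbons stand in a row: C6, C3, C2, C7. One double bond joins C6 to C3, a single bond joins C3 to C2, and a second double bond joins C2 to C7. Which atoms meet? The two ends of the diene do, C6 and C7, and the new bond C7-C6 closes between them. How many bonds form? One, and you will find none marked as broken. C7-C2 drops to a single bond, C2-C3 rises to a double bond, and C3-C6 drops to a single bond. At the saddle point, the reacting atoms form a ring of four atoms.

And the product? It is a cyclobutene. C7 now bears its amino and hydroxyl groups on a saturated ring carbon, and C6 bears its methyl group and hydrogen on another, while the amino group of C2 and the methyl group of C3 stand on the ring's double bond.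

Barriers from the minimum at the reactant end of the path, in electronic energy, in the gas phase, on geometries optimised at B3LYP-D3(BJ)/def2-SVP. 44.9 kcal/mol at B3LYP/def2-SVP, 44.8 kcal/mol at B3LYP-D3(BJ)/def2-SVP: this step's barrier moves by -0.1 kcal/mol between the two. Among the 388 steps of its class computed alike the median move is -0.5 kcal/mol; between -1.2 kcal/mol and +0.1 kcal/mol lie eight of ten: this step lies inside that span. In the median the class hardly moves, by -0.5 kcal/mol: what matters is the allowance; the barrier at B3LYP-D3(BJ)/def2-SVP of a next step computed alike is estimated by its barrier at B3LYP/def2-SVP with the class's median added, give or take 0.7 kcal/mol: of the steps counted, eight of ten or more bear that out. If nothing is added, this step's barrier at B3LYP/def2-SVP is 0.1 kcal/mol off the one at B3LYP-D3(BJ)/def2-SVP; once the median is added the distance is 0.4 kcal/mol (the sum: 44.4 kcal/mol): within the allowance; here the barrier at B3LYP/def2-SVP taken as it is lies nearer than the sum. This step belongs to the 388 steps counted.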